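The ethoxy member: `[N-:4]=[N+:5]=[O:8].CCO[CH:6]=[C:7](C)C>>CCO[C@H:6]1[O:8][N:5]=[N:4][C:7]1(C)C`

The methoxymethyl member: `[N-:4]=[N+:5]=[O:8].COC[CH:6]=[C:7](C)C>>COC[C@@H:6]1[O:8][N:5]=[N:4][C:7]1(C)C`

Read from left to right, both reactions drawn here are of one class: each is a 1,3-dipolar cycloaddition of nitrous oxide to an alkene.

The single change between the two structures is the group on C6, an alkene carbon that takes on a new bond in the reaction. In the ethoxy member that group is ethoxy, its oxygen bonded straight to C6; in the methoxymethyl member it is methoxymethyl, where a methylene carbon stands on C6 and the ether oxygen sits one atom out from there. The rest of the alkene is common to both: C6 carries one hydrogen, C7 carries two methyl groups, and a double bond joins C6 and C7. Nitrous oxide is the partner in both members, a chain N4, N5, O8 with N5 in the middle, formal negative charge on N4 and formal positive charge on N5. In both reactions two bonds form, O8-C6 and N4-C7. O8-N5 drops to a single bond, C6-C7 drops to a single bond, and no atom leaves. Each product is a ring of five atoms, C6, O8, N5, N4 and C7, drawn with a double bond between N4 and N5. C6 keeps its hydrogen and its group, and C7 keeps both methyl groups.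

The two barriers have the same kind of zero: the separated molecules; all barriers here are electronic energies from one level, B3LYP-D3(BJ)/def2-SVP; at 1.0 kcal/mol or less a gap counts as too close to call; one set of geometries, from the gas phase, serves both media. In the gas phase the calculation gives 19.8 kcal/mol for the ethoxy member and 23.5 kcal/mol for the methoxymethyl member; between the two lies a gap of 3.7 kcal/mol, the ethoxy member being the lower. The barriers in a conductor-like polarizable continuum model of acetonitrile are 19.3 kcal/mol for the ethoxy member and 23.9 kcal/mol for the methoxymethyl member; the ethoxy member's is the lower by 4.6 kcal/mol. Going from the gas phase to the conductor-like model of acetonitrile, the barrier of the ethoxy member moves by -0.5 kcal/mol, that of the methoxymethyl member by +0.4 kcal/mol; the gap between the two, counted as the methoxymethyl member's barrier less the ethoxy member's, changes from +3.7 kcal/mol to +4.6 kcal/mol, by 0.9 kcal/mol. With 214 pairs of 201 reactions of this class counted, a gap moves by 0.5 kcal/mol in the median where a barrier moves by 0.4 kcal/mol (sizes alone), and by 1.0 kcal/mol or less in eight pairs of ten; of the 120 pairs whose gap is called in the gas phase, the order in the conductor-like model of acetonitrile is the same in 108, the reverse in none and too close to call in 12; this pair is among those counted. Should a further pair of this class come up, the gap in the conductor-like model of acetonitrile is usually found within 1.0 kcal/mol of the gap in the gas phase; a single barrier moves no further here than a gap: 0.4 kcal/mol in the median against 0.5 kcal/mol; these numbers are on the change of medium alone, not on how true the continuum model is. With 0.9 kcal/mol, the move of this pair's gap lies within the allowance of 1.0 kcal/mol; the order of the two holds, with the ethoxy member the lower in the gas phase as in the conductor-like model of acetonitrile.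

How often such an estimate holds was counted on some computed cases of the class; for further cases it may hold less often.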